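Let us put the step on the board and take it slowly: `n1(C[CH2:9][C@H:2](c2ccccc2)[O:4][C:8](=[O:6])C)c(cnc1C)[N+]([O-])=O>>C[C:8]([OH:6])=[O:4].n1c(C)n(c([N+]([O-])=O)c1)C/[CH:9]=[CH:2]/c1ccccc1`.

The forecaster reasoned at first sight that the carbonyl oxygen O6 would reach back and take H9 from C9 in one cyclic step while O4-C2 would break. It reasoned that in the gas phase no charged intermediate would be available. The forecaster expected O4-C2 to stretch ahead of the proton transfer because the acetate fragment would have to become basic before it could pull H9 away. The phenyl group on C2 should stabilize the developing cation by benzylic delocalization, and that should lower the barrier and let O4-C2 stretch further. Growing conjugation with the forming double bond should help as well.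

The forecaster judged that the nitroimidazolyl-methyl group on C9 would pull electrons inductively. It reasoned that this pull would slightly destabilize positive charge near C2 but make H9 more acidic, so the two effects should partly cancel. The forecaster argued that simple secondary benzylic acetates need strong heating, and it expected the electronic barrier to sit a little above the usual activation energy. The forecaster expected heavy stretching of O4-C2 from benzylic ion-pair character. The forecaster pictured O6-H9 as partly formed, with the hydrogen in flight.

Now let us read the board itself. The drawing shows a loss of acetic acid from an acetate. On the right, O6 carries the former H9 and C2 is double-bonded to C9. O6-H9 forms, while O4-C2 and C9-H9 break. C8-O4 rises to a double bond and C8-O6 turns into a single bond.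

Time for numbers. The origin of energies and coordinates is a neural network potential, OrbMol v2. The potential approximates ωB97M-V in def2-TZVPD. A small network taught on like steps at the potential's target DFT level corrected each electronic energy. For all that comes now, barriers count from the minimum on the reactant side, as gas-phase electronic energy.

First the balance of the step: we write down a 7.1 kcal/mol reaction energy, between the two end minima, where the products remain together as one complex. And how high is the climb? The computation shows an activation barrier of 45.7 kcal/mol. The blind guess of 43.0 kcal/mol for the barrier ended up 2.7 kcal/mol too low. One initial conformer underlies the barrier.

Let us turn to the atoms around the hydrogen. We write up C9-H9 at 1.09 Å at the reactant end, and next to it C9-H9 at 1.28 Å in the transition structure. The Wiberg bond orders come from GFN2-xTB. The optimised structure carries a bond order of 0.49 for C9-H9 at the saddle. Around the acetate carbon we note a bond order of 1.42 for C8-O6 and a bond order of 1.49 for C8-O4. In the carbon chain we find a bond order of 1.33 for C2-C9.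

What about the carbon-oxygen bond that breaks? Here the board gets a bond order of 0.25 for O4-C2. We set O4-C2 at 1.46 Å in the path's first minimum beside O4-C2 of length 2.10 Å at the saddle. The guess of 2.20 Å for O4-C2 lay 0.10 Å too long.

That leaves the new bond on the oxygen. Here we find a bond order of 0.32 for O6-H9. For comparison we write O6-H9 at 0.98 Å at the product end of the path beside O6-H9 at 1.36 Å at the saddle. The forecast of 1.30 Å for O6-H9 turned out 0.06 Å too short. Zero-point energy is not part of the electronic energies, and a hydrogen moves in this step.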